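The forecaster sees what we have on the board and nothing more: the structures, the bonds that change, the level and the medium, and no number of the calculation. Here is the step, labels and all: `COC(=O)[C:1]1=[C:5](Oc2ccccc2)[CH2:9][C:3](=O)[O:8][CH2:2]1>>COC(=O)[C:1]([C:5](Oc1ccccc1)=[CH2:9])=[CH2:2].O=[C:3]=[O:8]`.

The ring has six atoms: C1, C5, C9, C3, O8 and C2. C1 carries the ester group, C5 carries the phenoxy group, C3 is the carbonyl carbon of the ring, and C1 and C5 share the ring's double bond. Two bonds break, C9-C3 and C2-O8. C9-C5 rises to a double bond, C1-C2 rises to a double bond, and C5-C1 drops to a single bond. O8-C3 gains double-bond character, and that pair of atoms leaves as carbon dioxide.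

The step drawn here, read from left to right, is a retro-hetero-Diels-Alder loss of carbon dioxide from a 3,6-dihydro-2-pyranone to a diene.

The forecaster reasoned that six electrons would move in a cycle around the ring. It judged that the driving force should be slight, so the barrier should be of the order usual for thermal loss of carbon dioxide from such lactones. It thought that both breaking bonds would have to stretch well beyond their normal lengths. It reasoned that the transition state should therefore sit roughly midway along the path. The forecaster argued that the carbon-oxygen bond should be the weaker and more polarizable of the two. It expected the ester group on C1 to support C2 during the cleavage of C2-O8, and it expected the phenoxy group on C5 to help C9-C3 along, but it probably had these roles the wrong way round: the phenoxy group is placed to support an electron-poor C2, and the ester an electron-rich C9. It guessed a C9-C3 distance at the saddle point somewhat beyond that of C2-O8.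

Now to the calculation. The level is ωB97M-V/def2-TZVP//B3LYP-D3(BJ)/def2-SVP in the gas phase and the energies are given in electronic energy, unless something else is named; a barrier is counted from the reactant at its lowest located minimum. The saddle point of this step has a single imaginary frequency of 481i cm-1. How high does it stand? On the geometries optimised at B3LYP-D3(BJ)/def2-SVP, the saddle point's and those of the minima on both sides, the barrier in electronic energy above the reactant at its lowest located minimum in the gas phase comes to 37.0 kcal/mol at B3LYP-D3(BJ)/def2-SVP, 37.6 kcal/mol at B3LYP/6-31G(d), 33.9 kcal/mol at B3LYP-D3(BJ)/def2-TZVP, 40.8 kcal/mol at ωB97X-D/def2-TZVP and 41.3 kcal/mol at ωB97M-V/def2-TZVP. The blind forecast of 40.0 kcal/mol for the barrier in electronic energy above the reactant at its lowest located minimum at ωB97M-V/def2-TZVP//B3LYP-D3(BJ)/def2-SVP in the gas phase came out 1.3 kcal/mol too low, which counts as a hit.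

Now the geometry, one breaking bond at a time. Take C9-C3. The lactone has C9-C3 measuring 1.53 Å at the reactant end of the path, and the optimised saddle point has C9-C3 measuring 1.78 Å at the transition state. The forecast of 2.25 Å for C9-C3 came out 0.47 Å too long.

The other breaking bond is C2-O8. We start from C2-O8 measuring 1.43 Å at the reactant end of the path and arrive at C2-O8 measuring 2.20 Å at the transition state. The forecast of 2.05 Å for C2-O8 came out 0.15 Å too short, which counts as a hit.

For the electrons we need one convention: charges are IAO charges and bond orders are Wiberg bond orders in the IAO basis, at B3LYP-D3(BJ)/def2-SVP. How far has each bond come? The two breaking bonds stand at a C9-C3 bond order of 0.61 at the transition state and a C2-O8 bond order of 0.26. Around the carbon frame we find a C9-C5 bond order of 1.25, a C1-C2 bond order of 1.50 and a C5-C1 bond order of 1.26. The departing unit has an O8-C3 bond order of 1.51.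

The charge on O8 is worth a look at both ends. The lactone has O8 with a charge of -0.32 e at the reactant end of the path, and the saddle point has O8 with a charge of -0.45 e at the transition state.

Now we put the bonds on a common scale. On that scale, C9-C3 has covered 36% of the way to its product bond order, and C2-O8 has covered 72% of the way to its product bond order. At the transition state, C2-O8 is further along than C9-C3, and along the path the bonds change in one stage. The two breaking bonds have made 54% of their change in bond order on average at the transition state, with a synchronicity of 0.66 at the transition state. The blind forecast that the transition state would be central holds: the transition state is central.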